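`Fc1ccccc1[C:8]([CH:1]=[C:4]=[O:5])=[O:9].C[CH:3]=[O:10]>>C[C@H:3]1[O:9][C:8](c2ccccc2F)=[CH:1][C:4](=[O:5])[O:10]1`

`Fc1ccccc1[C:8]([CH:1]=[C:4]=[O:5])=[O:9].FC(F)(F)[CH:3]=[O:10]>>Fc1ccccc1[C:8]1=[CH:1][C:4](=[O:5])[O:10][C@@H:3](C(F)(F)F)[O:9]1`

As drawn, from left to right, either reaction is a [4+2] cycloaddition of an alpha-oxoketene with a carbonyl compound to a 1,3-dioxin-4-one.

The methyl member and the trifluoromethyl member share one partner, the ketene. Its chain starts at a benzene ring that has a fluorine on the carbon next to the point of attachment. The ring is bonded to C8, which is the ketone carbon with its oxygen O9. C8 is bonded to C1, which has one hydrogen, and C1 is double-bonded to C4, which is double-bonded to O5. The other partner is an aldehyde, with C3 double-bonded to O10: acetaldehyde in the methyl member, trifluoroacetaldehyde in the trifluoromethyl member.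

The bond changes are drawn alike for both. O9-C3 forms and C4-O10 forms, and no bond breaks outright. C3-O10 drops to a single bond. O9-C8 drops to a single bond. C1-C4 drops to a single bond. C8-C1 rises to a double bond.

The one change between the members is the group on C3, methyl in one and trifluoromethyl in the other. It sits directly on a reacting atom, at one end of the new O9-C3 bond. C3 also keeps its hydrogen.

Each product is a six-membered ring with two oxygens in it. Going round, the ring reads C3, O9, C8, C1, C4, O10. C8 carries the fluorinated benzene ring, and C4 carries O5 as a carbonyl oxygen.

All barriers here are electronic energies in the gas phase; the geometries come from B3LYP-D3(BJ)/def2-SVP for both levels; gaps of 1.0 kcal/mol or less are left uncalled; a barrier means, for both members, the height above the separated molecules. The barriers at M06-2X/def2-TZVP are 4.6 kcal/mol for the methyl member and 3.2 kcal/mol for the trifluoromethyl member, a gap of 1.4 kcal/mol with the trifluoromethyl member as the lower. At ωB97M-V/def2-TZVP the calculation gives 3.5 kcal/mol for the methyl member and 2.1 kcal/mol for the trifluoromethyl member: the two lie 1.4 kcal/mol apart, and the trifluoromethyl member has the lower barrier. From M06-2X/def2-TZVP to ωB97M-V/def2-TZVP the methyl member's barrier moves by -1.1 kcal/mol and the trifluoromethyl member's by -1.1 kcal/mol; the gap, the trifluoromethyl member's barrier less the methyl member's, stays at -1.4 kcal/mol: unchanged to the tenth. Among 628 counted pairs that 377 reactions of the class form, barriers move by 1.3 kcal/mol in the median, gaps by 0.3 kcal/mol, each taken without its sign; in eight of ten pairs the gap moves by 0.6 kcal/mol at most; 302 of the pairs have a gap that is called at M06-2X/def2-TZVP: at ωB97M-V/def2-TZVP the order is kept in 245 of these, turned round in none and too close to call in 57; this pair is among those counted. Where a further pair of the class comes in, the gap at ωB97M-V/def2-TZVP is estimated as the gap at M06-2X/def2-TZVP, plus or minus 0.6 kcal/mol in eight cases of ten; the barriers themselves move at least twice as far: 1.3 kcal/mol in the median against 0.3 kcal/mol; these numbers are on the change of level alone, not on how true either level is. This pair's gap moves by 0.0 kcal/mol, within the allowance of 0.6 kcal/mol; and the order stands: the lower barrier is the trifluoromethyl member's at M06-2X/def2-TZVP and at ωB97M-V/def2-TZVP.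

How often such an estimate holds was counted on some computed cases of the class; for further cases it may hold less often.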